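Let me look at the step as drawn: `[H]/N=[C:4]([O:6]C)/[CH:3]=[C:5](/C)[CH:9]=[CH2:8]>>C[O:6][CH:9]1[CH2:8][C:5]1(C)[CH:3]=[C:4]=N`.

The forecaster thought of a single event that moves the methoxy oxygen and closes a small ring. I want the atoms straight before I go on. On the left the chain runs from the nitrogen through C4, C3, C5 and C9 to C8. The methoxy oxygen O6 hangs on C4, and a methyl group hangs on C5. On the right O6 is bonded to C9. C5, C8 and C9 make a ring of three atoms. C3, C4 and the nitrogen form a cumulated chain. So C5-C8 forms and C9-O6 forms. C4-O6 breaks. C9-C8 drops to a single bond, C5-C3 drops to a single bond, and C4-C3 rises to a double bond. That is my list of changes, and I commit to it.

What would all this cost? The forecaster reasoned that the carbon-oxygen bond at C4 would cost a great deal to break, but mistakenly put this down to the nitrogen pushing into that carbon, when what strengthens the bond is the oxygen's donation into the carbon-nitrogen double bond. It reasoned that the cumulated chain and the new ring would add to the bill. It judged that three bonds changing at once would separate charge with nothing around to carry it. The forecaster concluded that the product would lie above the reactant. It inferred that the transition state would be late. It expected C4-O6 to be largely broken there, and it expected the new C9-O6 bond to be long but clearly engaged. The forecaster guessed a figure for the barrier and one for each of those two lengths. It expected the forming bond to be slightly the longer of the two.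

Now I turn to the calculation. The level is B3LYP-D3(BJ)/def2-SVP in the gas phase and the energies are given in electronic energy, unless something else is named; a barrier is counted from the minimum at the reactant end of the path.

I want the energy before the geometry. How high is the climb? The calculation gives a barrier in electronic energy above the minimum at the reactant end of the path at B3LYP-D3(BJ)/def2-SVP in the gas phase that comes to 69.6 kcal/mol. The blind forecast of 48.0 kcal/mol for the barrier in electronic energy above the minimum at the reactant end of the path at B3LYP-D3(BJ)/def2-SVP in the gas phase came out 21.6 kcal/mol too low. For the step as a whole there is a reaction energy in electronic energy between the minima at the two ends of the path at B3LYP-D3(BJ)/def2-SVP in the gas phase that comes to 24.9 kcal/mol.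

I move to the saddle point. The optimised structure has a single imaginary frequency of 617i cm-1.

Start with the forming carbon-oxygen bond. Its target is a C9-O6 distance of 1.39 Å at the product end of the path. The saddle point has a C9-O6 distance of 1.60 Å at the transition state. The forecast of 2.10 Å for C9-O6 came out 0.50 Å too long.

Now the breaking bond. It begins with a C4-O6 distance of 1.36 Å at the reactant end of the path. Then comes a C4-O6 distance of 1.94 Å at the transition state. The forecast of 2.05 Å for C4-O6 came out 0.11 Å too long, which counts as a hit. C4-O6 at the transition state, 1.94 Å, is longer than C9-O6, 1.60 Å. The forecast that the forming bond would be slightly the longer does not hold.

One bond remains, the one that closes the ring. The saddle point carries a C5-C8 distance of 2.23 Å at the transition state. The finished ring carries a C5-C8 distance of 1.52 Å at the product end of the path.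

Lengths are done, and I change my measure. By bond order is meant the Wiberg bond order in the IAO basis, by charge the IAO charge. The bond order of C5-C8 at the transition state, 0.34, is smaller than that of C9-O6, 0.66. The breaking bond shows a C4-O6 bond order of 0.36 at the transition state. Along the old chain I read a C9-C8 bond order of 1.21, a C4-C3 bond order of 1.34 and a C5-C3 bond order of 1.39.

The vinyl carbons deserve a look too. C9 carries -0.13 e on C9 at the reactant end of the path and 0.05 e on C9 at the transition state. C8 carries -0.26 e on C8 at the reactant end of the path and -0.49 e on C8 at the transition state.

What moves in the imaginary mode? C9-O6 makes up 48% of the stretching of the three forming and breaking bonds in the imaginary mode, and C4-O6 makes up 40% of the stretching of the three forming and breaking bonds in the imaginary mode. C5-C8 makes up 12% of the stretching of the three forming and breaking bonds in the imaginary mode.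

Last comes the position of the saddle point on the path. C9-O6 stands at 67% of its change in bond order at the transition state, and C4-O6 stands at 67% of its change in bond order. C5-C8 stands at 36% of its change in bond order. The three forming and breaking bonds have made 57% of their change in bond order on average. The blind forecast that the transition state would be late does not hold: this is a central transition state.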